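`CC(C)/[CH:7]=[S+:5]/[O-:2].c1coc([CH:8]=[CH2:9])n1`

I start with the drawing. C7 carries an isopropyl group and one hydrogen, and it is double-bonded to S5. S5 bears the positive charge and O2 bears the negative one. In the other partner, C8 carries the oxazole ring and C9 is a terminal methylene end. Here is the step: `CC(C)/[CH:7]=[S+:5]/[O-:2].c1coc([CH:8]=[CH2:9])n1>>CC(C)[C@H:7]1[S:5][O:2][CH2:9][C@H:8]1c1ncco1`. The step drawn here, read from left to right, is a 1,3-dipolar cycloaddition of a sulfine (a thiocarbonyl oxide) to an alkene. I commit to the bookkeeping. Two bonds form, C7-C8 and O2-C9. C7-S5 drops to a single bond, and C8-C9 drops to a single bond. The drawn product has a five-membered ring of C7, S5, O2, C9 and C8.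

Now, what would the structures alone suggest? The forecaster judged sulfines to be moderately reactive dipoles. It reasoned that a simple conjugated alkene would be an ordinary partner. The forecaster inferred its barrier from that pairing. The forecaster expected the trade of two pi bonds for two sigma bonds to make the reaction energy negative. It expected the weak sulfur-oxygen bond in the ring to temper that gain, and it expected the lost conjugation at the vinyl group to do the same.

I fix my terms here: the level is ωB97M-V/def2-TZVP//B3LYP-D3(BJ)/def2-SVP in the gas phase and the energies are given in electronic energy, unless something else is named; a barrier is counted from the separated molecules. The climb comes next. The calculation gives a 17.0 kcal/mol barrier in electronic energy above the separated molecules at ωB97M-V/def2-TZVP//B3LYP-D3(BJ)/def2-SVP in the gas phase. The blind forecast of 16.0 kcal/mol for the barrier in electronic energy above the separated molecules at ωB97M-V/def2-TZVP//B3LYP-D3(BJ)/def2-SVP in the gas phase was 1.0 kcal/mol too low, which counts as a hit.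

My next question is what the same saddle point gives at other levels. Side by side, with the saddle point and the minima on both sides kept as optimised at B3LYP-D3(BJ)/def2-SVP, the barrier in electronic energy above the separated molecules in the gas phase comes to 5.2 kcal/mol at B3LYP-D3(BJ)/def2-SVP, 17.1 kcal/mol at B3LYP/6-31G(d), 15.3 kcal/mol at B3LYP-D3(BJ)/def2-TZVP, 9.9 kcal/mol at ωB97X-D/def2-SVP and 17.0 kcal/mol at ωB97M-V/def2-TZVP. Now I measure each move from the level of the geometry. In electronic energy in the gas phase, the change from B3LYP-D3(BJ)/def2-SVP to B3LYP/6-31G(d)//B3LYP-D3(BJ)/def2-SVP raises the barrier, counted from the separated molecules, by 12.0 kcal/mol. Next, in electronic energy in the gas phase, the change from B3LYP-D3(BJ)/def2-SVP to B3LYP-D3(BJ)/def2-TZVP//B3LYP-D3(BJ)/def2-SVP raises the barrier, counted from the separated molecules, by 10.1 kcal/mol. Then, in electronic energy in the gas phase, the change from B3LYP-D3(BJ)/def2-SVP to ωB97X-D/def2-SVP//B3LYP-D3(BJ)/def2-SVP raises the barrier, counted from the separated molecules, by 4.8 kcal/mol.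

One question remains: where does the step lead? I start with the two ends of the path. They show a reaction energy in electronic energy between the minima at the two ends of the path at B3LYP-D3(BJ)/def2-SVP in the gas phase that comes to -30.5 kcal/mol. The calculation also has a reaction energy in electronic energy between the minima at the two ends of the path at ωB97M-V/def2-TZVP//B3LYP-D3(BJ)/def2-SVP in the gas phase that comes to -25.4 kcal/mol. The separated species show a reaction energy in electronic energy between the separate, relaxed molecules of the two sides at ωB97M-V/def2-TZVP//B3LYP-D3(BJ)/def2-SVP in the gas phase that comes to -32.3 kcal/mol. On the energy of the whole step, the blind forecast of -30.0 kcal/mol for the reaction energy in electronic energy between the separate, relaxed molecules of the two sides at ωB97M-V/def2-TZVP//B3LYP-D3(BJ)/def2-SVP in the gas phase was 2.3 kcal/mol too high.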